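Every bond stays in place across this step, and one drawing serves both ends: `c1(ccc(Cl)c(c1)Cl)N1C[CH2:4][N:2]([C:1](=[O:5])[C:6]#CC)[CH2:3][C@H]1C(NCc1sccc1)=O`. The motion is a rotation around the bond from carbon to nitrogen of a tertiary amide. Atom C1 carries O5 and the alkyne carbon C6, and together these form the group that turns about the axis. Atom N2 belongs to a piperazine ring, with the methylene carbons C3 and C4 on its flanks. The two flanks differ in what lies behind them: C3 leads to the ring carbon bearing a carboxamide with a thienylmethyl group on its nitrogen, and C4 leads to a methylene carbon bonded to the second ring nitrogen, which carries a dichlorophenyl group. The neural network potential OrbMol v2 produced coordinates and energies. The drawing leaves several questions open. Which ring carbon shares the side of O5 at each end? Which way does the turning pass? What becomes of the axis and of the geometry at N2 at the top? How high does the barrier lie, and where does the finish lie relative to the start?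

The side of O5 is held by C4 at the outset and by C3 at the finish. The dihedral angle O5-C1-N2-C4 goes from about -5° through 67° at the top to about -175°. The torsion angle O5-C1-N2-C3 reads -63° at the top, against about -175° at the outset and about 0° at the finish. At the top both groups on N2 lean toward O5, one on each face of the carbonyl plane. C1-N2 goes from 1.36 Å at the outset to 1.44 Å at the top and to 1.36 Å at the finish. The total of the bond angles around N2 reads about 340° at the top, against 359° at the outset and 360° at the finish. At the outset C1-O5 is 1.22 Å, at the top 1.20 Å, at the finish 1.22 Å. C1-C6 moves from 1.46 Å through 1.45 Å at the top to 1.46 Å.

Numbers mean gas-phase electronic energy, measured from the starting form. The path crosses a saddle point 20.8 kcal/mol above the start. The path began from a single initial conformer. Counted from the start, the final form is 1.9 kcal/mol higher. Only one of the two ways over the top was computed. The finish then faces 18.9 kcal/mol for the reverse step. The potential approximates ωB97M-V in def2-TZVPD.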